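Start with the nitro member as drawn, `O=[N+]([O-])c1ccc(-[c:1]2[o:4][c:8](=O)[s:7][n:2]2)o1`. You see a five-membered ring built from carbon, oxygen, carbon, sulfur and nitrogen, with a furan attached to it. Which atoms carry what? C1 carries the furan, C8 carries a doubly bonded oxygen and sits between O4 and S7, and N2 stands between C1 and S7. Where does the nitro group sit? On the far position of the furan, away from C1: it stands on no reacting atom and next to none. The other member, `O=c1oc(-c2ccc(-c3cc(F)cc(F)c3)o2)ns1`, has a 3,5-difluorophenyl group at that furan position, and nothing else is changed.

What must happen to this ring? Read the reaction: `O=[N+]([O-])c1ccc(-[c:1]2[o:4][c:8](=O)[s:7][n:2]2)o1>>O=[C:8]=[O:4].O=[N+]([O-])c1ccc([C:1]#[N+:2][S-:7])o1`. Two bonds break, C1-O4 and S7-C8. C8 leaves with O4 and its doubly bonded oxygen as carbon dioxide. In the other product as drawn, C1 is triply bonded to N2, and N2 carries S7. The furan and its far group stay on C1 throughout.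

What can a group so far from the ring do to this step? The forecaster reasoned that the furan would carry electronic effects between its two far positions straight to C1. It expected C1 to become electron poor as C1-O4 stretched. It reasoned that density fed into C1 would ease the step, and that density pulled away would raise the barrier. The forecaster judged that the nitro group would drain C1 through the furan. It judged the 3,5-difluorophenyl group a donor relative to nitro. The forecaster expected the effect to be weakened by the distance and still real. The forecaster concluded that the 3,5-difluorophenyl member would have the lower barrier, and it judged how wide the gap would be.

Energies are given in electronic energy at ωB97M-V/def2-TZVP//B3LYP-D3(BJ)/def2-SVP in the gas phase, unless something else is named, and a barrier is counted from the reactant at its lowest located minimum. The blind forecast that the 3,5-difluorophenyl member would have the lower barrier holds: the barrier in electronic energy above the reactant at its lowest located minimum at ωB97M-V/def2-TZVP//B3LYP-D3(BJ)/def2-SVP in the gas phase for the 3,5-difluorophenyl member, 43.9 kcal/mol, is lower than that for the nitro member, 45.5 kcal/mol. Now the width of the gap. The blind forecast of 1.5 kcal/mol for the gap by which the 3,5-difluorophenyl member would lie below the other, both barriers taken in electronic energy above the reactant at its lowest located minimum at ωB97M-V/def2-TZVP//B3LYP-D3(BJ)/def2-SVP in the gas phase, came out 0.1 kcal/mol too small, which counts as a hit. Put the two members side by side, and the barrier in electronic energy above the reactant at its lowest located minimum at ωB97M-V/def2-TZVP//B3LYP-D3(BJ)/def2-SVP in the gas phase of the nitro member lies 1.6 kcal/mol above that of the 3,5-difluorophenyl member.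

What do you look at next? The two breaking bonds at each transition state, one at a time. You need a word on terms here: by bond order is meant the Wiberg bond order in the IAO basis, by charge the IAO charge, at B3LYP-D3(BJ)/def2-SVP. Begin with C1-O4, which stands on the carbon bearing the furan, and set it beside S7-C8. Take the nitro member: C1-O4 is further along than S7-C8 at the transition state of the nitro member. Now the other one: C1-O4 is further along than S7-C8 at the transition state of the 3,5-difluorophenyl member.

Where on the path does the saddle point lie? The transition state is late in both members. Go through the two transition states atom by atom, and the two members are about the same in the share of its change in bond order that C1-O4 has made, the share of its change in bond order that S7-C8 has made, the charge on C1, the charge on S7, the charge on C8 and the charge on O4, all at the transition state.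

Where does the step end? The reaction energy in electronic energy between the separate, relaxed molecules of the two sides at ωB97M-V/def2-TZVP//B3LYP-D3(BJ)/def2-SVP in the gas phase for the 3,5-difluorophenyl member, 22.2 kcal/mol, and that for the nitro member, 22.6 kcal/mol, are about the same.

One more look at the barriers: the barrier in electronic energy above the reactant at its lowest located minimum at B3LYP-D3(BJ)/def2-SVP in the gas phase for the 3,5-difluorophenyl member, 35.4 kcal/mol, and that for the nitro member, 36.3 kcal/mol, are about the same.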